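What can be read off the drawing alone? The reactant `[H]/N=[C:5]1/C[C@@:9]1(O)[NH:2][NH2:6]` is a three-membered carbon ring. One ring carbon, C5, carries an exocyclic imine nitrogen. Its ring neighbour C9 carries a hydroxyl group and a hydrazinyl group, bonded to the ring through N2, with the amino nitrogen N6 at the outer end. The third ring atom is a methylene carbon. The product `[H]/N=[C:5](/C/[C:9](O)=[N:2]/[H])[NH2:6]` is an open chain in which the methylene carbon sits between C5 and C9.

Which bonds have to change between the two drawings? C9-C5 breaks, so the ring is gone in the product. N6-N2 breaks, and C5-N6 forms, so the amino group stands on the imine carbon in the product. C9-N2 rises to a double bond. The four atoms C5, C9, N2 and N6 make up a ring of four atoms at the transition state.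

What would one say about such a step with nothing but the structures in hand? The forecaster reasoned that a transfer through four centres should be costly in itself, since the overlap would be poor. It thought that several features would lighten the cost: the opening of the small ring, a weak bond between the two nitrogens, the lone pair of the hydroxyl oxygen next to C9, and the imine on C5 taking up electron density from the approaching N6. The forecaster concluded that the barrier should lie below that of a comparable shift without a small ring. On the geometry, the forecaster argued that the ring bond should be the further changed of the two, because the ring opening would push it while N6 would still be partly bound to N2. It pictured both C9-C5 and C5-N6 as long contacts at the saddle point.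

How long are the three bonds really there? The calculation gives C9-C5 at 1.66 Å and N6-N2 at 1.76 Å and C5-N6 at 1.56 Å at the transition state. On the ring bond: the forecast of 2.15 Å for C9-C5 came out 0.49 Å too long. On the new carbon-nitrogen bond: the forecast of 2.05 Å for C5-N6 came out 0.49 Å too long.

Lengths of different kinds of bond are hard to set side by side, and a common scale is needed. A word on that scale: by bond order is meant the Wiberg bond order in the IAO basis, by charge the IAO charge, at B3LYP-D3(BJ)/def2-SVP on the data set's geometries. On it the calculation finds that C9-C5 has made 31% of its change in bond order at the transition state, and that N6-N2 has made 32% of its change in bond order. For the forming bond, C5-N6 has made 66% of its change in bond order. On these two bonds at C5: the blind forecast that C9-C5 would be further along than C5-N6 at the transition state does not hold: at the transition state, C5-N6 is further along than C9-C5. What of the two breaking bonds? The answer is that at the transition state, N6-N2 and C9-C5 are about equally far along. And the fourth bond, drawn single in the reactant and double in the product? The calculation gives a bond order of 1.07 for C9-N2 at the transition state.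

Which side does the saddle point look like? Across the set, the three forming and breaking bonds have made 43% of their change in bond order on average, and this is a central transition state.

Is charge piled up on the four ring atoms? The calculation puts a charge of 0.21 e on C5 at the transition state and a charge of 0.19 e on C9. The two nitrogens carry a charge of -0.28 e on N6 and a charge of -0.33 e on N2.

Only now the energies, and a convention has to be fixed for them: unless something else is named, an energy here is an electronic energy at B3LYP-D3/TZVP in the gas phase, and a barrier is counted from the reactant as the data set optimised it on its own. The energies are the RGD1 data set's own, at B3LYP-D3/TZVP; the set assigned the saddle point to this reaction with a trained classifier and reports no path followed from it at a DFT level; bond orders and charges are ours, at B3LYP-D3(BJ)/def2-SVP on the data set's geometries. The data set lists this step in the opposite direction: the side told here as the reactant is the one that it lists as the product, and the barrier told here is counted from the data set's own energies of the saddle point and of that side.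

How high is the climb? The calculation gives a barrier of 60.9 kcal/mol in electronic energy at B3LYP-D3/TZVP in the gas phase (above the reactant as the data set optimised it on its own). On this height: the blind forecast of 36.0 kcal/mol for the barrier in electronic energy at B3LYP-D3/TZVP in the gas phase (above the reactant as the data set optimised it on its own) came out 24.9 kcal/mol too low.

How do the two sides compare? The calculation gives a reaction energy in electronic energy at B3LYP-D3/TZVP in the gas phase (between the molecules of the two sides, each as the data set optimised it on its own) that comes to -74.1 kcal/mol. And the way back? For it the calculation gives a reverse barrier of 135.0 kcal/mol in electronic energy at B3LYP-D3/TZVP in the gas phase (above the product as the data set optimised it on its own).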